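The forecaster thought first of how unequal the two ends of the carbonyl group in `[NH:7]=[NH:8].C[C:6](c1cc(F)cc(F)c1)=[O:2]>>C[C@H:6](c1cc(F)cc(F)c1)[OH:2].[N:7]#[N:8]` would be as acceptors of hydrogen. As drawn, from left to right, this step is a transfer of two hydrogens from cis-diimide to a carbonyl group. Partner A is `[NH:7]=[NH:8]`, which bears H8, H7, N7 and N8, and partner B is `C[C:6](=[O:2])c1cc(F)cc(F)c1`, which bears O2 and C6. On the left of the arrow, N7 and N8 are joined by a double bond, with H7 on N7 and H8 on N8. C6 carries a methyl group, a phenyl ring with two fluorine atoms, and the doubly bonded O2. Two bonds form, H7-C6 and H8-O2, and two break, H7-N7 and N8-H8. N7-N8 rises to a triple bond and C6-O2 drops to a single bond.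

The forecaster reasoned that O2 would act as a basic end and that the hydrogens of partner A would be weakly acidic. H8 should then be pulled toward O2 early, and N8-H8 should be well stretched at the transition state. The forecaster judged that H7 would behave like a hydride delivered to an electrophilic carbonyl carbon. Carbon was thought to be a poorer acceptor than oxygen, so H7-C6 should still be long at the transition state. The forecaster argued that reducing a carbonyl group with partner A would be much harder than reducing an alkene. It reasoned that the polar carbonyl bond would give a poor match to the symmetrical pair of hydrogens. The forecaster concluded that the advanced transfer to oxygen and the partly formed bond to carbon would place the transition state centrally.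

The first question for the calculation is the height of the climb. Energies are given in free energy (low modes after Grimme, 1 atm) at ωB97M-V/def2-TZVP//B3LYP-D3(BJ)/def2-SVP in the gas phase, unless something else is named, and a barrier is counted from the complex of the two partners. The calculation gives a barrier in free energy (low modes after Grimme, 1 atm) above the complex of the two partners at ωB97M-V/def2-TZVP//B3LYP-D3(BJ)/def2-SVP in the gas phase that comes to 7.4 kcal/mol. The blind forecast of 31.0 kcal/mol for the barrier in free energy (low modes after Grimme, 1 atm) above the complex of the two partners at ωB97M-V/def2-TZVP//B3LYP-D3(BJ)/def2-SVP in the gas phase lies 23.6 kcal/mol over the calculated value. The step as a whole carries a reaction energy of -63.9 kcal/mol in free energy (low modes after Grimme, 1 atm) between the minima at the two ends of the path at ωB97M-V/def2-TZVP//B3LYP-D3(BJ)/def2-SVP in the gas phase.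

The next question is what the two molecules pay and receive at the saddle point. Partner A needs 11.2 kcal/mol of electronic energy to distort partner A into its transition-state shape at B3LYP-D3(BJ)/def2-SVP in the gas phase. Partner B needs 6.8 kcal/mol of electronic energy to distort partner B into its transition-state shape at B3LYP-D3(BJ)/def2-SVP in the gas phase. Set against these stands an electronic interaction energy of -23.2 kcal/mol between the two distorted partners at the transition state at B3LYP-D3(BJ)/def2-SVP in the gas phase. The frontier orbitals come next. Here the gap from the HOMO of partner A to the LUMO of partner B at B3LYP-D3(BJ)/def2-SVP, 4.5 eV, is smaller than the gap from the HOMO of partner B to the LUMO of partner A at B3LYP-D3(BJ)/def2-SVP, 5.8 eV.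

The geometry at the saddle point follows, beginning with the bond to carbon. The optimised structure has an H7-C6 distance of 1.59 Å at the transition state. The forecast of 1.45 Å for H7-C6 is 0.14 Å shorter than the calculated value. The finished bond in the product has an H7-C6 distance of 1.11 Å at the product end of the path. On the nitrogen side, the path starts from an N8-H8 distance of 1.06 Å at the reactant end of the path, and the saddle point has an N8-H8 distance of 1.16 Å at the transition state. The forecast of 1.30 Å for N8-H8 is 0.14 Å longer than the calculated value. H7-N7 at the transition state, 1.16 Å, and N8-H8, 1.16 Å, are about the same. On the oxygen side, the structure shows an H8-O2 distance of 1.35 Å at the transition state, and the finished bond has an H8-O2 distance of 0.97 Å at the product end of the path.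

How far have the bonds come at this point? Bond orders are Wiberg bond orders in the IAO basis and charges are IAO charges, at B3LYP-D3(BJ)/def2-SVP. The bond order of H8-O2 at the transition state, 0.30, is larger than that of H7-C6, 0.22. The bond order of N8-H8 at the transition state, 0.60, is smaller than that of H7-N7, 0.67. The two bonds between heavy atoms show a bond order of 2.23 for N7-N8 at the transition state and a bond order of 1.43 for C6-O2. Charge has moved as well: partner A has given up 0.20 e of charge at the transition state, and partner B has taken up 0.20 e of charge at the transition state. Turning to the bonds to H7, H7-C6 has made 21% of its change in bond order at the transition state, and H7-N7 has made 23% of its change in bond order. For the bonds to H8, H8-O2 has made 28% of its change in bond order, and N8-H8 has made 28% of its change in bond order. Along the path the bonds change in one stage. The four forming and breaking bonds have made 25% of their change in bond order on average at the transition state, with a synchronicity of 0.92 at the transition state. The blind forecast that the transition state would be central does not hold: this is an early transition state.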